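`C1[C@@H](CNC(=O)c2[c:6]([O-:3])c(cc(c2OC)Br)[N+]([O-])=O)N(CC)CC1.[Br:1][CH2:2]C=C`

The bonds to be made and broken are O3-C2 and C2-Br1, and the labelled reaction shows both: `C1[C@@H](CNC(=O)c2[c:6]([O-:3])c(cc(c2OC)Br)[N+]([O-])=O)N(CC)CC1.[Br:1][CH2:2]C=C>>[CH2:2]([O:3][c:6]1c([N+]([O-])=O)cc(c(c1C(NC[C@@H]1CCCN1CC)=O)OC)Br)C=C.[Br-:1]`. O3-C2 forms and C2-Br1 breaks. In kind, the step is a halide displacement at carbon by an aryloxide.

What stands on the reacting atoms? O3 carries a formal negative charge and is bonded to C6 of a benzene ring. One ring carbon beside C6 bears the nitro group, and the other bears the amide group. The same ring also holds a methoxy group and a bromine atom. The amide nitrogen is linked through a methylene group to a five-membered ring containing nitrogen, and that ring nitrogen carries an ethyl group. C2 is a methylene carbon with Br1 on one side and a carbon-carbon double bond on the other.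

These structures leave several questions open. How long are O3-C2 and C2-Br1 at the saddle point? What angle do O3, C2 and Br1 make there? How much bond order does each of the two bonds have, and what is the value for C6-O3? Which of the two reactants gives up charge?

The allyl bromide has a C2-Br1 length of 1.98 Å in the path's first minimum. The saddle point shows O3-C2 at 1.90 Å and C2-Br1 at 2.72 Å at the saddle. The product has an O3-C2 distance of 1.47 Å at the path's product end. At C2 the optimised structure shows O3-C2-Br1 at 161° at the saddle.

Now the bonds themselves: GFN2-xTB supplied charges and Wiberg bond orders. The calculation gives an O3-C2 bond order of 0.39 at the saddle beside a C2-Br1 bond order of 0.33. C6-O3 is drawn as a single bond on both sides of the reaction, and the computed structure has a C6-O3 bond order of 1.30.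

The question of charge has a direct answer: the substrate has given up charge at the transition state, and the allyl bromide has taken up charge at the transition state.

What remains is the height of the step.

A neural network potential named OrbMol v2 yielded geometries and energies.

For that height, gas-phase electronic energy is meant, counted from the complex of both partners, save where noted. This step carries a barrier that comes to 19.8 kcal/mol. The path was followed from one initial conformer. The potential was built to copy ωB97M-V in def2-TZVPD.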